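`COC[C:3](=[CH2:2])[CH2:6][S@@+:5](C)[CH-:4]C(=O)OC`

One bond has to be made, C2-C4, and one has to be broken, C6-S5, in this reaction: `COC[C:3](=[CH2:2])[CH2:6][S@@+:5](C)[CH-:4]C(=O)OC>>COC[C:3]([CH2:2][C@@H:4](C(=O)OC)[S:5]C)=[CH2:6]`. As drawn, from left to right, this step is a [2,3]-sigmatropic rearrangement of an allylic sulfonium or ammonium ylide. The reactant carries two formal charges on neighbouring atoms, the plus charge on S5 and the minus charge on C4. S5 is a stereocentre as drawn and holds three carbons: a methyl group, the methylene carbon C6 and C4. C4 bears one hydrogen and a methyl ester group. C6 is joined to C3, and C3 bears a methoxymethyl group and stands in a double bond to the methylene end C2. C2 and C4 lie at the two ends of a five-atom chain that runs through C3, C6 and S5. Across the step, C6-S5 breaks and C3-C6 rises to a double bond, while C2-C3 drops to a single bond and C2-C4 forms. The product `[CH2:6]=[C:3](COC)[CH2:2][C@H:4]([S:5]C)C(=O)OC` is an uncharged sulfide: S5 now holds its methyl group and C4, and C4 is a stereocentre bearing hydrogen, the ester group, S5 and C2. The geometries come from B3LYP-D3(BJ)/def2-SVP; the barriers, electronic energies in the gas phase, count from the reactant at its lowest located minimum. 6.6 kcal/mol at B3LYP-D3(BJ)/def2-SVP, 14.6 kcal/mol at ωB97M-V/def2-TZVP: this step's barrier moves by +8.0 kcal/mol between the two. In its class the 67 steps computed alike have a median move of +6.1 kcal/mol; the middle eight tenths reach from +4.2 kcal/mol to +8.8 kcal/mol: this step lies inside that span. What carries over to a next step computed alike is the barrier at B3LYP-D3(BJ)/def2-SVP plus the class's median, with an allowance of 2.7 kcal/mol, as an estimate of the barrier at ωB97M-V/def2-TZVP: the sum lay that near in eight of ten or more of the steps counted. Left as they are, this step's two barriers are 8.0 kcal/mol apart; once the median is added the distance is 1.9 kcal/mol (the sum: 12.7 kcal/mol): within the allowance. This step is one of the 67 steps counted.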